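Student: What actually happens, bond by bond, when these two react: `O=c1o[cH:9][cH:6][cH:4][cH:8]1.O=[N+]([O-])[CH:2]=[CH2:7]>>O=C1O[C@H:9]2[CH:6]=[CH:4][C@@H:8]1[C@H:2]([N+](=O)[O-])[CH2:7]2`?

Tutor: Begin with the bonds. Two have to be made, C8-C2 and C9-C7, and none has to be broken outright. The double bonds move as well: C2-C7 drops to a single bond, C8-C4 and C6-C9 drop to single bonds, and C4-C6 rises to a double bond. As drawn, from left to right, this step is a Diels-Alder reaction of a 2-pyrone with an alkene.

Now read the partners. The ring partner, `O=c1[cH:8][cH:4][cH:6][cH:9]o1`, is a six-membered ring that holds one oxygen and a carbonyl group. The other partner, `[CH2:7]=[CH:2][N+](=O)[O-]`, is a two-carbon alkene with a nitro group on one carbon. In the ring, C8 stands next to the carbonyl carbon and C9 next to the ring oxygen, with C4 and C6 between them. On the alkene, C2 carries the nitro group and C7 is the methylene end. So C8 bonds to the carbon with the nitro group, and C9 to the methylene end. In the product, `O=C1O[C@H:9]2[CH:6]=[CH:4][C@@H:8]1[C@H:2]([N+](=O)[O-])[CH2:7]2`, C9 holds the ring oxygen, C6 and C7, while C8 holds the carbonyl carbon, C4 and C2. The ring oxygen and the carbonyl carbon now form a bridge between C9 and C8, and C6 and C4 form another. The nitro group and the carbonyl group are drawn alike on both sides.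

So much for the drawing; now the path. Unless something else is named, barriers are counted from the complex of the two partners and given in electronic energy, in the gas phase, at B3LYP-D3(BJ)/def2-SVP. By bond order is meant the Wiberg bond order in the IAO basis. The path has a single stage.

Look at the atom pairs C8 and C2, and C9 and C7: at 3% of the stretch of the path in which the bonds change, the electronic energy at B3LYP-D3(BJ)/def2-SVP in the gas phase is 7.0 kcal/mol above the complex of the two partners, with C8-C2 at 2.74 Å (bond order 0.05), C9-C7 at 2.56 Å (0.07).

Where along this stretch does the transition state lie? The transition state comes at 46% of the stretch of the path in which the bonds change.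

How high is that barrier? The calculation gives a 19.2 kcal/mol barrier above the complex of the two partners, in electronic energy at B3LYP-D3(BJ)/def2-SVP in the gas phase, set beside a 22.3 kcal/mol barrier above the complex of the two partners, in electronic energy at ωB97M-V/def2-TZVP//B3LYP-D3(BJ)/def2-SVP in the gas phase.

How far have the bond changes come at the transition state? Judged by how far the bond changes have come at the transition state, 39% on average (under 40% early, over 60% late), the transition state is early; the per cent of the stretch says where it lies on the way, which is another measure.

Now turn to C8-C2 and C9-C7 again: at 74% of the stretch of the path in which the bonds change, the electronic energy at B3LYP-D3(BJ)/def2-SVP in the gas phase is 5.0 kcal/mol above the complex of the two partners, with C8-C2 at 2.07 Å (bond order 0.65), C9-C7 at 1.69 Å (0.86).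

The point at 74% of that stretch is not the path's end: its energy stands 25.0 kcal/mol above the minimum at the product end of the path. For the whole step the calculation finds a reaction energy of -20.0 kcal/mol between the minima at the two ends of the path, in electronic energy at B3LYP-D3(BJ)/def2-SVP in the gas phase.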